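I read the drawing first: `O=[C:3]=[C:7](F)F.CC(C)(F)[C:4]#[CH:6]>>CC(C)(F)[C:4]1=[CH:6][C:7](F)(F)[C:3]1=O`. C7 carries two fluorines. Its neighbour C3 carries the oxygen. On the other partner, C4 carries a carbon with two methyl groups and one fluorine, and C6 carries a hydrogen.

The step drawn here, read from left to right, is a [2+2] cycloaddition of a ketene with an alkyne to a cyclobutenone.

Two bonds form: C7-C6 and C3-C4. C7-C3 drops to a single bond. C4-C6 is drawn triple on the left and double on the right. The product holds a ring of four carbons.

One saddle point lies between these two sides, and I want its height. Which number do I call the barrier? How far does that number move when the kind of energy changes? How far when the level changes? And what does a continuum solvent do to it?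

I need a reference before anything else. For this text, what follows is electronic energy at ωB97M-V/def2-TZVP on geometries from B3LYP-D3(BJ)/def2-SVP in the gas phase, with each barrier counted from the separated molecules, wherever nothing else is named. My reference is a barrier that comes to 7.6 kcal/mol in electronic energy above the separated molecules at ωB97M-V/def2-TZVP//B3LYP-D3(BJ)/def2-SVP in the gas phase.

Now I go through the kinds of energy, one at a time. Zero-point energy is the first stop, and there I write down a barrier that comes to 8.0 kcal/mol in electronic energy with zero-point energy above the separated molecules at ωB97M-V/def2-TZVP//B3LYP-D3(BJ)/def2-SVP in the gas phase.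

The enthalpy of activation is the heat taken up at constant pressure in going from the separated molecules to the saddle point. Here I note a barrier that comes to 7.6 kcal/mol in enthalpy above the separated molecules at ωB97M-V/def2-TZVP//B3LYP-D3(BJ)/def2-SVP in the gas phase.

The harmonic treatment brings a barrier that comes to 20.0 kcal/mol in free energy (harmonic, 1 atm) above the separated molecules at ωB97M-V/def2-TZVP//B3LYP-D3(BJ)/def2-SVP in the gas phase. I switch the standard state and get a barrier that comes to 18.1 kcal/mol in free energy (harmonic, 1 M) above the separated molecules at ωB97M-V/def2-TZVP//B3LYP-D3(BJ)/def2-SVP in the gas phase. I go back and treat the low modes after Grimme, which brings a barrier that comes to 20.9 kcal/mol in free energy (low modes after Grimme, 1 atm) above the separated molecules at ωB97M-V/def2-TZVP//B3LYP-D3(BJ)/def2-SVP in the gas phase. With both changes in place I have a barrier that comes to 19.0 kcal/mol in free energy (low modes after Grimme, 1 M) above the separated molecules at ωB97M-V/def2-TZVP//B3LYP-D3(BJ)/def2-SVP in the gas phase.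

Now I keep the structures and change the level. One set of structures, the saddle point and the minima on both sides as optimised at B3LYP-D3(BJ)/def2-SVP, gives a barrier in electronic energy above the separated molecules in the gas phase of 2.8 kcal/mol at B3LYP-D3(BJ)/def2-SVP, 7.1 kcal/mol at B3LYP/6-31G(d), 7.4 kcal/mol at M06-2X/def2-TZVP, 6.0 kcal/mol at ωB97X-D/def2-SVP and 7.6 kcal/mol at ωB97M-V/def2-TZVP.

I compare each one with the level of the geometry. First, in electronic energy in the gas phase, the change from B3LYP-D3(BJ)/def2-SVP to B3LYP/6-31G(d)//B3LYP-D3(BJ)/def2-SVP raises the barrier, counted from the separated molecules, by 4.3 kcal/mol. Second, in electronic energy in the gas phase, the change from B3LYP-D3(BJ)/def2-SVP to M06-2X/def2-TZVP//B3LYP-D3(BJ)/def2-SVP raises the barrier, counted from the separated molecules, by 4.6 kcal/mol. Third, in electronic energy in the gas phase, the change from B3LYP-D3(BJ)/def2-SVP to ωB97X-D/def2-SVP//B3LYP-D3(BJ)/def2-SVP raises the barrier, counted from the separated molecules, by 3.2 kcal/mol.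

The continuum solvents remain. I take the two models of toluene. The barrier, counted from the separated molecules, moves by 0.4 kcal/mol on the way from the gas phase into a conductor-like polarizable continuum model of toluene, at B3LYP-D3(BJ)/def2-SVP, in electronic energy: the two values count as about the same. The barrier, counted from the separated molecules, moves by 0.8 kcal/mol on the way from the gas phase into the SMD (solvation model based on density) continuum model of toluene, at B3LYP-D3(BJ)/def2-SVP, in electronic energy: the two values count as about the same.

Then I take the two models of acetonitrile. The barrier, counted from the separated molecules, moves by 0.7 kcal/mol on the way from the gas phase into a conductor-like polarizable continuum model of acetonitrile, at B3LYP-D3(BJ)/def2-SVP, in electronic energy: the two values count as about the same. The barrier, counted from the separated molecules, falls by 1.3 kcal/mol on the way from the gas phase into the SMD (solvation model based on density) continuum model of acetonitrile, at B3LYP-D3(BJ)/def2-SVP, in electronic energy.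

Where does the step lead? The path ends in a -71.5 kcal/mol reaction energy in electronic energy between the minima at the two ends of the path at B3LYP-D3(BJ)/def2-SVP in the gas phase. I also record a -73.1 kcal/mol reaction energy in electronic energy between the minima at the two ends of the path at ωB97M-V/def2-TZVP//B3LYP-D3(BJ)/def2-SVP in the gas phase.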